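`O=C1CC[N+:8](=[CH2:9])[N-:7]1.C1CC([CH:3]=[CH2:4])C1>>O=C1CC[N:8]2[CH2:9][C@@H:3](C3CCC3)[CH2:4][N:7]12`

`O=C1CC[N+:8](=[CH2:9])[N-:7]1.CCC[CH:3]=[CH2:4]>>CCC[C@H:3]1[CH2:9][N:8]2CCC(=O)[N:7]2[CH2:4]1`

The two reactions drawn here belong to one class: read from left to right, each is a 1,3-dipolar cycloaddition of an azomethine imine to an alkene.

The single change between the two structures lies on C3 of the alkene: the cyclobutyl member carries a cyclobutyl group there, a four-membered carbon ring joined through one of its ring carbons, and the propyl member carries a propyl group, an open chain of three carbons. C3 gains a bond in the reaction, so the varied group sits directly on a reacting atom. The other partner is the same in both members: an azomethine imine built on a five-membered ring of N7, N8, two methylene carbons and a carbonyl carbon bonded to N7. N7 bears the formal negative charge, N8 bears the formal positive charge, and N8 is doubly bonded to the exocyclic methylene carbon C9. The alkene is terminal, with C4 as its methylene end. In both reactions C9-C3 and N7-C4 form, C9-N8 drops to a single bond, C3-C4 drops to a single bond, and no bond breaks. The products are bicyclic: a new five-membered ring of N7, N8, C9, C3 and C4 shares the bond between the two nitrogens with the original ring, which keeps its carbonyl group, and the varied group remains a substituent on C3.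

Each structure is optimised at B3LYP-D3(BJ)/def2-SVP, and the harmonic frequencies are computed on it at the same level; a gap is called only where it is larger than 1.0 kcal/mol; the level and the medium stay the same throughout: B3LYP-D3(BJ)/def2-SVP, in the gas phase; a barrier means, for both members, the height above the separated molecules; the zero-point-corrected energy is the electronic energy plus the zero-point energy of the harmonic vibrations. The members are compared by their endo transition states, and the exo ones are left out.

In electronic energy the barrier is 6.1 kcal/mol for the cyclobutyl member and 7.2 kcal/mol for the propyl member; the gap is 1.1 kcal/mol, and the lower barrier is the cyclobutyl member's.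

The cyclobutyl member's barrier stands at 7.8 kcal/mol and the propyl member's at 8.9 kcal/mol in the zero-point-corrected energy, a gap of 1.1 kcal/mol with the cyclobutyl member as the lower.

The barriers move by +1.7 kcal/mol for the cyclobutyl member and by +1.7 kcal/mol for the propyl member between electronic energy and the zero-point-corrected energy: taken as the propyl member's barrier less the cyclobutyl member's, the gap is +1.1 kcal/mol before the change and after, the same to the tenth.

For the 66 pairs counted in this class, which 96 reactions make up, a single barrier moves by a median of 1.6 kcal/mol, the gap of a pair by a median of 0.2 kcal/mol, signs left aside; eight of ten gaps stay within 0.4 kcal/mol; counted over the 42 pairs whose gap is called in electronic energy: the same order in the zero-point-corrected energy in 42, the other order in none, too close to call in none; this pair is one of those counted.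

For a further pair of this class, the gap in electronic energy stands for the gap in the zero-point-corrected energy, give or take 0.4 kcal/mol in eight cases of ten; a single barrier is another matter: its median move, 1.6 kcal/mol, is at least twice the gap's, 0.2 kcal/mol; how true the harmonic treatment is lies outside these numbers.

This pair's own move of the gap, 0.0 kcal/mol, lies within the 0.4 kcal/mol that covers eight cases of ten; the pair's order holds: the cyclobutyl member has the lower barrier in electronic energy and in the zero-point-corrected energy.

How often such an estimate holds was counted on some computed cases of the class; for further cases it may hold less often.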